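`CC(=O)c1ccc(-c2cc[c:8]([N:9]=[N+:6]=[N-:4])[n:7]c2)cc1`

The bonds to make and break among N7, N4, C8, N9 and N6 are read off `CC(=O)c1ccc(-c2cc[c:8]([N:9]=[N+:6]=[N-:4])[n:7]c2)cc1>>CC(=O)c1ccc(-c2cc[c:8]3[n:9][n:6][n:4][n:7]3c2)cc1`. As drawn, from left to right, this step is an azide-tetrazole ring closure. One bond forms, N7-N4, and the drawing breaks none. The reactant is a pyridine whose ring nitrogen is N7. C8 is the ring carbon next to N7, and it carries the azide chain, which runs from C8 through N9 and N6 to N4. N9 is double-bonded to N6. N6 carries a formal plus charge, and N4, at the end of the chain, carries a formal minus charge. N6-N4 is drawn double in the reactant, and C8-N9 is drawn single there. Each of C8 and N7 has as its remaining ring neighbour a carbon that bears one hydrogen. Para to C8 on the pyridine ring stands a benzene ring, and para to that link on the benzene ring sits an acetyl group. In the product, the new N7-N4 bond closes a five-membered ring of C8, N9, N6, N4 and N7. This tetrazole ring shares the edge between C8 and N7 with the six-membered pyridine ring. N6-N4 and C8-N9 are both bonds of the five-membered ring, and the product is drawn with no formal charges. A solvent model enters by single points alone, on the geometries optimised in the gas phase; a barrier is counted from the reactant at its lowest located minimum; barriers are told in electronic energy, at B3LYP-D3(BJ)/def2-SVP. From the gas phase to a conductor-like polarizable continuum model of acetonitrile this step's barrier goes from 20.8 kcal/mol to 19.3 kcal/mol, and the shift is -1.5 kcal/mol. Taking the 414 counted steps of the class together, this change of medium moves the barrier by -1.2 kcal/mol in the median; -1.8 kcal/mol to -0.5 kcal/mol covers eight of ten steps; this step, itself counted, lies within that span. Turning to a further step of this class, the barrier in the conductor-like model of acetonitrile is estimated as the one in the gas phase less 1.2 kcal/mol, plus or minus 0.7 kcal/mol, the farthest that the span runs from its median; that margin is on the change of medium alone; more than half of the median shift is margin here (0.7 kcal/mol of 1.2 kcal/mol): the direction carries to a further step, the size much less so. This step's barrier by the rule is 20.8 kcal/mol less 1.2 kcal/mol, which is 19.6 kcal/mol; computed in the conductor-like model of acetonitrile, the barrier is 19.3 kcal/mol; the gap, 0.3 kcal/mol, lies inside the margin; with nothing taken off the gap would be 1.5 kcal/mol.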